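The groups on the reacting atoms can be read straight off the drawing: `COc1cccc([C:9](=O)[O:6]/[C:4](C)=[N:8]/C)c1>>COc1cccc([C:9](=O)[N:8](C)[C:4](C)=[O:6])c1`. The step drawn here, read from left to right, is a Mumm rearrangement.

In the reactant, C9 is a carbonyl carbon: it bears a doubly bonded oxygen, the benzene ring and O6. The ring carries a methoxy group meta to C9, and that group lies outside the bonds that change. O6 is the bridge, singly bonded to C9 and to C4. C4 bears a methyl group and is doubly bonded to N8, and N8 bears a methyl group of its own and has no bond to C9. Along the chain, C9 and N8 are three bonds apart, through O6 and C4. The reactant thus holds one carbonyl group and one carbon-nitrogen double bond, with no hydrogen on any of the four labelled atoms.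

As drawn, the benzoyl group passes from oxygen to nitrogen within one molecule: reactant and product have the same atoms. N8-C9 forms and O6-C9 breaks, so C9 keeps its carbonyl oxygen and its ring and swaps O6 for N8 as its third partner. In the same step C4-O6 rises to a double bond and C4-N8 drops to a single bond. The product has a new carbonyl group at C4, which still bears its methyl group, and N8 now bears three carbon groups: its methyl group, C9 and C4.

Both barriers are electronic energies in the gas phase, counted from the reactant at its lowest located minimum, on geometries from B3LYP-D3(BJ)/def2-SVP. The barrier of this step: 22.9 kcal/mol at B3LYP/def2-SVP; 21.4 kcal/mol at B3LYP-D3(BJ)/def2-SVP; the move, -1.5 kcal/mol. The class's own record, 52 steps computed alike: a median move of -0.9 kcal/mol, eight of ten from -1.8 kcal/mol to +0.3 kcal/mol: this step lies inside that span. Add the class's median to a barrier at B3LYP/def2-SVP: in eight of ten or more of these steps the sum lay within 1.2 kcal/mol of the barrier at B3LYP-D3(BJ)/def2-SVP; on a next step of the class allow for as much. This step's own sum, 22.0 kcal/mol, misses its barrier at B3LYP-D3(BJ)/def2-SVP by 0.6 kcal/mol: within the allowance; without the median added the miss is 1.5 kcal/mol; this step is one of the 52 steps counted.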